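`CC(C)Oc1ccccc1-[c:5]1[n:9][n:4][n:6](C)[n:7]1`

Look at the ring and at what hangs on it before you think about anything else. C5, N9, N4, N6 and N7 make a five-membered ring. C5 stands between N9 and N7 and carries a phenyl ring, and that phenyl ring bears an isopropoxy group on the position next to C5. N6 stands between N4 and N7 and carries a methyl group. N9 and N4 are neighbours, and neither carries a substituent. Here is the reaction as drawn: `CC(C)Oc1ccccc1-[c:5]1[n:9][n:4][n:6](C)[n:7]1>>CC(C)Oc1ccccc1[C:5]#[N+:7][N-:6]C.[N:9]#[N:4]`. The step drawn here, read from left to right, is a loss of dinitrogen from a 2,5-disubstituted tetrazole to a nitrile imine.

So what can you read off? Two bonds break, C5-N9 and N6-N4, and N9 and N4 leave as dinitrogen. On the right, C5 and N7 are joined by a triple bond, with the positive charge on N7 and the negative charge on N6.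

What would you expect from these structures alone? The forecaster reasoned that the ring would have to sacrifice its stabilisation, and it judged that this cost would set the height of the barrier. The forecaster reasoned that C5-N9 would stretch before N6-N4, since it mistakenly thought that carbon-nitrogen bond the weaker one, when the nitrogen-nitrogen bond is the weaker of the two. It also expected the aryl group on C5 to stabilise the partial positive character on that carbon. The forecaster expected a late transition state, since the ring would have to distort considerably and the fragmentation should be uphill. It pictured one stage, a single event with no intermediate.

Now walk along the path. What follows is electronic energy at B3LYP-D3(BJ)/def2-SVP in the gas phase wherever nothing else is named, with each barrier counted from the minimum at the reactant end of the path. By bond order is meant the Wiberg bond order in the IAO basis, by charge the IAO charge. Keep your eye on C5-N9 and N6-N4. At 2% of the stretch of the path in which the bonds change the electronic energy at B3LYP-D3(BJ)/def2-SVP in the gas phase is 8.5 kcal/mol above the minimum at the reactant end of the path, with C5-N9 at 1.39 Å (bond order 1.26), N6-N4 at 1.42 Å (1.18).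

Where does the transition state lie, and how do those two bonds stand there? The transition state lies at 52% of the stretch of the path in which the bonds change. At 52% of the stretch of the path in which the bonds change the electronic energy at B3LYP-D3(BJ)/def2-SVP in the gas phase is 41.5 kcal/mol above the minimum at the reactant end of the path, with C5-N9 at 1.82 Å (bond order 0.52), N6-N4 at 2.10 Å (0.36). The blind forecast that the transition state would be late holds: judged by how far the bond changes have come at the transition state, 67% on average (under 40% early, over 60% late), the transition state is late; the per cent of the stretch says where it lies on the way, which is another measure.

How high is the climb? The calculation gives a 48.9 kcal/mol barrier in electronic energy above the minimum at the reactant end of the path at ωB97M-V/def2-TZVP//B3LYP-D3(BJ)/def2-SVP in the gas phase. Beside it stands a 41.5 kcal/mol barrier in electronic energy above the minimum at the reactant end of the path at B3LYP-D3(BJ)/def2-SVP in the gas phase. The blind forecast of 38.0 kcal/mol for the barrier in electronic energy above the minimum at the reactant end of the path at B3LYP-D3(BJ)/def2-SVP in the gas phase was 3.5 kcal/mol too low.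

Do C5-N9 and N6-N4 change together or one after the other? C5-N9 reaches half of its change at 45% of the stretch of the path in which the bonds change, and N6-N4 reaches half of its change at 31% of that stretch. The blind forecast that C5-N9 would change before N6-N4 along the path has the numbers leaning against it: they put N6-N4 ahead, though not by enough on every measure for a firm call. For the shape of the path, the forecast that the path would run in one stage holds: along the path the bonds change in one stage.

Go on down the path and look again at C5-N9 and N6-N4. At 73% of the stretch of the path in which the bonds change the electronic energy at B3LYP-D3(BJ)/def2-SVP in the gas phase is 35.8 kcal/mol above the minimum at the reactant end of the path, with C5-N9 at 2.15 Å (bond order 0.20), N6-N4 at 2.31 Å (0.17). The point at 73% of that stretch is not the path's end: its energy stands 15.4 kcal/mol above the minimum at the product end of the path. The step closes with a reaction energy in electronic energy between the minima at the two ends of the path at B3LYP-D3(BJ)/def2-SVP in the gas phase that comes to 20.4 kcal/mol.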